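`C[c:9]1[n:5][cH:1][cH:7][n:11][n:10]1.C[C:3](C)=[CH2:8]>>C[C@:9]12[N:5]=[CH:1][C@H:7]([N:11]=[N:10]1)[C:3](C)(C)[CH2:8]2`

`C[c:9]1[n:5][cH:1][cH:7][n:11][n:10]1.CC(=O)N[C:3](C)=[CH2:8]>>CC(=O)N[C@@:3]1(C)[C@@H:7]2[CH:1]=[N:5][C@@:9](C)([N:10]=[N:11]2)[CH2:8]1`

As drawn, from left to right, either reaction is a Diels-Alder reaction of an azine with an alkene or allene.

The one change: C3 of the alkene carries two methyl groups in the methyl member, while in the acetamido member one of them is swapped for an acetamido group, bound to C3 through its nitrogen. So the varied group sits right on a reacting atom: C3 takes a new bond. The azine partner is the same in both: a six-membered ring of C9, N5, C1, C7, N11 and N10, three ring nitrogens, a methyl group on C9, hydrogens on C1 and C7. In the alkene, C3 is doubly bonded to the methylene end C8. For both members, two bonds form: C9-C8 and C7-C3. No bond is drawn as breaking. C8-C3 drops to a single bond; C9-N10, C9-N5, N11-C7 and C1-C7 end up as single bonds, N10-N11 and N5-C1 as double bonds. Both products are bicyclic: bridgeheads C9 and C7 are joined by three two-atom bridges, N5-C1, N10-N11 and C8-C3. The methyl member's product has two methyl groups on C3; the acetamido member's product has a methyl group and the acetamido group there.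

At 1.0 kcal/mol or less a gap counts as too close to call; either member's barrier starts from the separated molecules; no structure is optimised anew for the other kind of energy: geometries and harmonic frequencies are those of B3LYP-D3(BJ)/def2-SVP; all barriers here come from one level, B3LYP-D3(BJ)/def2-SVP, in the gas phase; 298.15 K and 1 atm, ideal gas, are the conditions of the free energies; two freely moving molecules have become one body at the saddle point, which trades translation and rotation for vibration, and the free energy counts this trade where the electronic energy does not.

In electronic energy the barrier is 17.6 kcal/mol for the methyl member and 15.3 kcal/mol for the acetamido member: the acetamido member has the lower barrier, by 2.3 kcal/mol.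

The methyl member's barrier stands at 33.2 kcal/mol and the acetamido member's at 32.5 kcal/mol in free energy; with 0.7 kcal/mol between the two, the barriers are too close to call.

From electronic energy to free energy the methyl member's barrier moves by +15.6 kcal/mol and the acetamido member's by +17.2 kcal/mol; the gap, the acetamido member's barrier less the methyl member's, goes from -2.3 kcal/mol to -0.7 kcal/mol: a move of 1.6 kcal/mol.

Taking the counted pairs of the class together, 319 pairs of 277 reactions, barriers move by 15.9 kcal/mol in the median, gaps by 0.6 kcal/mol, each taken without its sign; in eight of ten pairs the gap moves by 1.1 kcal/mol at most; of the 193 pairs with a called gap in electronic energy the order is the same in free energy for 157, the other way round for none and too close to call for 36; the class's count takes in this pair too.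

Where a further pair of the class comes in, the gap in electronic energy stands for the gap in free energy, give or take 1.1 kcal/mol in eight cases of ten; against a gap's 0.6 kcal/mol, a barrier's own median move is 15.9 kcal/mol: twice as much or more; what is counted is what the change of the kind of energy does to a pair's gap, not the error of the harmonic treatment.

Here the gap moves by 1.6 kcal/mol, which is beyond the allowance of 1.1 kcal/mol; the order of the two is called in electronic energy and too close to call in free energy.

How often such an estimate holds was counted on some computed cases of the class; for further cases it may hold less often.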